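`F/[CH:8]=[CH:9]/[CH:6]=[CH2:2].N#CCOC(=O)[CH:1]=[CH2:3]`

Six carbon atoms, C1, C2, C6, C9, C8 and C3, make up the ring of reacting atoms at the saddle point of this step. Four of them come from the diene `F/[CH:8]=[CH:9]/[CH:6]=[CH2:2]`, which carries a fluorine atom on C8 and ends in the methylene carbon C2. The other two come from the alkene `N#CCOC(=O)[CH:1]=[CH2:3]`, where C1 bears the ester group with its cyanomethyl residue and C3 is a methylene end. The product `N#CCOC(=O)[C@@H:1]1[CH2:2][CH:6]=[CH:9][C@@H:8](F)[CH2:3]1` shows what has to happen. C2-C1 forms and C8-C3 forms, two new bonds that close a cyclohexene. C6-C9 rises to a double bond. C2-C6 drops to a single bond, C9-C8 drops to a single bond, and C1-C3 drops to a single bond. In the product the ester group stands on C1 and the fluorine on C8, with C3 between them. The optimised saddle point has the diene in its s-cis form and is the exo one. The saddle point and the minima on both sides of it were optimised at B3LYP-D3(BJ)/def2-SVP in the gas phase; every other level is a single point on those structures.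

How high is the barrier at the level of the geometries, and what does each of the other levels make of it? A convention comes before any energy: barriers are counted from the separated molecules; unless something else is named they are given in electronic energy, in the gas phase, at B3LYP-D3(BJ)/def2-SVP. The optimisation yields a 9.0 kcal/mol barrier in electronic energy above the separated molecules at B3LYP-D3(BJ)/def2-SVP in the gas phase. Beside it stands a reaction energy in electronic energy between the separate, relaxed molecules of the two sides at B3LYP-D3(BJ)/def2-SVP in the gas phase that comes to -47.0 kcal/mol.

Next come the single points, one by one. The first of them gives a 13.0 kcal/mol barrier in electronic energy above the separated molecules at M06-2X/6-311+G(d,p)//B3LYP-D3(BJ)/def2-SVP in the gas phase. Measured against the level of the geometries, in electronic energy in the gas phase, the change from B3LYP-D3(BJ)/def2-SVP to M06-2X/6-311+G(d,p)//B3LYP-D3(BJ)/def2-SVP raises the barrier, counted from the separated molecules, by 3.9 kcal/mol. This level also has a reaction energy in electronic energy between the separate, relaxed molecules of the two sides at M06-2X/6-311+G(d,p)//B3LYP-D3(BJ)/def2-SVP in the gas phase that comes to -49.3 kcal/mol.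

With the same basis set comes a 15.4 kcal/mol barrier in electronic energy above the separated molecules at ωB97X-D/6-311+G(d,p)//B3LYP-D3(BJ)/def2-SVP in the gas phase. Here, in electronic energy in the gas phase, the change from B3LYP-D3(BJ)/def2-SVP to ωB97X-D/6-311+G(d,p)//B3LYP-D3(BJ)/def2-SVP raises the barrier, counted from the separated molecules, by 6.3 kcal/mol. For the whole step the calculation finds a reaction energy in electronic energy between the separate, relaxed molecules of the two sides at ωB97X-D/6-311+G(d,p)//B3LYP-D3(BJ)/def2-SVP in the gas phase that comes to -50.1 kcal/mol.

The remaining level has a basis set of its own, and its result is a 15.8 kcal/mol barrier in electronic energy above the separated molecules at ωB97M-V/def2-TZVP//B3LYP-D3(BJ)/def2-SVP in the gas phase. The step itself comes with a reaction energy in electronic energy between the separate, relaxed molecules of the two sides at ωB97M-V/def2-TZVP//B3LYP-D3(BJ)/def2-SVP in the gas phase that comes to -49.1 kcal/mol. As for the barrier, in electronic energy in the gas phase, the change from B3LYP-D3(BJ)/def2-SVP to ωB97M-V/def2-TZVP//B3LYP-D3(BJ)/def2-SVP raises the barrier, counted from the separated molecules, by 6.7 kcal/mol.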